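In `C[N:2]1[C:6](=O)N[N:3](C)[CH:9]1O>>C/[N:2]=[CH:9]\O.C[N:3]1N[C:6]1=O`, N2 and N3 each carry a methyl group, C9 carries a hydroxyl group and one hydrogen, and C6 carries a carbonyl oxygen. What changes in this step is this: a carbon-nitrogen bond forms, two carbon-nitrogen bonds break and a carbon-nitrogen single bond becomes a double bond; the class of this step holds steps that start from one molecule, taken from a public data set and computed anew, that share one pattern of such changes with it. For the class it counts which bonds change and which of them share an atom, nothing else in the molecule; no member has more than 10 non-hydrogen atoms. The starting material is a single five-membered ring, read round as N2, C6, a nitrogen without a label that bears one hydrogen, N3 and C9. C9 is the ring carbon between the two methylated nitrogens, and C6 is the carbonyl carbon between N2 and the unlabelled nitrogen. The step takes this ring apart into two molecules. N2-C6 breaks, C9-N3 breaks and N3-C6 forms. At the saddle point N2, C6, N3 and C9 form a ring of four atoms. C9-N2 rises to a double bond in `C/[N:2]=[CH:9]\O`, an open chain in which N2 bears the methyl group and C9 bears the hydroxyl group and the hydrogen, with methyl and hydroxyl drawn on the same side of the double bond. N3-C6 is the new bond of `C[N:3]1N[C:6]1=O`, a three-membered ring of N3, C6 and the unlabelled nitrogen, with the methyl group on N3 and the carbonyl oxygen on C6. Barriers from the minimum at the reactant end of the path, in electronic energy, in the gas phase, on geometries optimised at B3LYP-D3(BJ)/def2-SVP. At B3LYP/def2-SVP this step's barrier is 81.0 kcal/mol, at B3LYP-D3(BJ)/def2-SVP 81.7 kcal/mol: a move by +0.7 kcal/mol. Eight of ten of the 162 steps of its class computed alike show a move between -1.6 kcal/mol and +0.2 kcal/mol, with a median of -0.7 kcal/mol: this step lies over the upper end of that span. A median move of -0.7 kcal/mol is less than the scatter around it: the allowance counts for more than the median; what carries over to a next step computed alike is the barrier at B3LYP/def2-SVP plus the class's median, with an allowance of 0.9 kcal/mol, as an estimate of the barrier at B3LYP-D3(BJ)/def2-SVP: in the class itself that held for eight of ten or more of the steps. If nothing is added, this step's barrier at B3LYP/def2-SVP is 0.7 kcal/mol off the one at B3LYP-D3(BJ)/def2-SVP; with the median added the sum reads 80.3 kcal/mol and misses by 1.4 kcal/mol: outside the allowance; here the barrier at B3LYP/def2-SVP taken as it is lies nearer than the sum. This step is one of the 162 steps counted.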